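Two bonds have to be made in `Fc1c(F)c(F)c([N:3]=[N+:7]=[N-:6])c(F)c1F.C/[CH:2]=[CH:4]/C=O>>C[C@@H:2]1[N:6]=[N:7][N:3](c2c(F)c(F)c(F)c(F)c2F)[C@H:4]1C=O`: N3-C4 and N6-C2. N3 is the azide nitrogen that carries the fluorinated ring, and C4 is the alkene carbon that carries the carbonyl group. N6 is the terminal azide nitrogen, and C2 is the alkene carbon that carries the methyl group. No bond is drawn as breaking outright. C4-C2 drops to a single bond, and N3-N7 drops to a single bond. In the product, C2, N6, N7, N3 and C4 are joined in a ring.

The step drawn here, read from left to right, is a 1,3-dipolar cycloaddition of an azide to an alkene.

Where do the structures come from? The saddle point and the minima on both sides were optimised at B3LYP-D3(BJ)/def2-SVP in the gas phase. At the saddle point the reacting atoms form a ring of five atoms, and the carbonyl group on C4 is s-trans. Every other level in this text is a single point on those same structures: B3LYP/def2-SVP, PBE0-D3(BJ)/def2-SVP, M06-2X/def2-TZVP and ωB97M-V/def2-TZVP. The atoms stay where they are, and only the energy is evaluated anew.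

Three things are open. What does going from the geometry's own level to each of the others do to the barrier? How high is the barrier at each level? And what becomes of the reaction energy?

Any energy needs its terms fixed at the outset. Unless something else is named, an energy here is an electronic energy at B3LYP-D3(BJ)/def2-SVP in the gas phase and a barrier is counted from the separated molecules.

What does the dispersion term do at the geometry's own level? At B3LYP-D3(BJ)/def2-SVP, in electronic energy, the D3(BJ) dispersion term lowers the barrier, counted from the separated molecules, by 8.9 kcal/mol.

What does going to PBE0-D3(BJ)/def2-SVP do, with the basis set left as it is? In electronic energy in the gas phase, the change from B3LYP-D3(BJ)/def2-SVP to PBE0-D3(BJ)/def2-SVP//B3LYP-D3(BJ)/def2-SVP moves the barrier, counted from the separated molecules, by 0.1 kcal/mol: the two values count as about the same.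

And going to M06-2X/def2-TZVP, where the basis set changes as well? In electronic energy in the gas phase, the change from B3LYP-D3(BJ)/def2-SVP to M06-2X/def2-TZVP//B3LYP-D3(BJ)/def2-SVP raises the barrier, counted from the separated molecules, by 9.2 kcal/mol.

And going to ωB97M-V/def2-TZVP, where the basis set changes too? In electronic energy in the gas phase, the change from B3LYP-D3(BJ)/def2-SVP to ωB97M-V/def2-TZVP//B3LYP-D3(BJ)/def2-SVP raises the barrier, counted from the separated molecules, by 6.4 kcal/mol.

With the shifts settled, how high is the barrier itself at each level? The geometry's own level comes to an 11.6 kcal/mol barrier above the separated molecules, in electronic energy at B3LYP-D3(BJ)/def2-SVP in the gas phase. Next in the series stands a 20.5 kcal/mol barrier above the separated molecules, in electronic energy at B3LYP/def2-SVP//B3LYP-D3(BJ)/def2-SVP in the gas phase. Then comes an 11.5 kcal/mol barrier above the separated molecules, in electronic energy at PBE0-D3(BJ)/def2-SVP//B3LYP-D3(BJ)/def2-SVP in the gas phase. The calculation goes on to a 20.8 kcal/mol barrier above the separated molecules, in electronic energy at M06-2X/def2-TZVP//B3LYP-D3(BJ)/def2-SVP in the gas phase. The series closes with an 18.0 kcal/mol barrier above the separated molecules, in electronic energy at ωB97M-V/def2-TZVP//B3LYP-D3(BJ)/def2-SVP in the gas phase.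

That leaves the two ends of the step, taken level by level in the same order. The geometry's own level comes to a reaction energy of -21.8 kcal/mol between the separate, relaxed molecules of the two sides, in electronic energy at B3LYP-D3(BJ)/def2-SVP in the gas phase. Next stands a reaction energy of -13.5 kcal/mol between the separate, relaxed molecules of the two sides, in electronic energy at B3LYP/def2-SVP//B3LYP-D3(BJ)/def2-SVP in the gas phase. Then comes a reaction energy of -29.1 kcal/mol between the separate, relaxed molecules of the two sides, in electronic energy at PBE0-D3(BJ)/def2-SVP//B3LYP-D3(BJ)/def2-SVP in the gas phase. After that stands a reaction energy of -21.8 kcal/mol between the separate, relaxed molecules of the two sides, in electronic energy at M06-2X/def2-TZVP//B3LYP-D3(BJ)/def2-SVP in the gas phase. The series closes with a reaction energy of -26.2 kcal/mol between the separate, relaxed molecules of the two sides, in electronic energy at ωB97M-V/def2-TZVP//B3LYP-D3(BJ)/def2-SVP in the gas phase.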